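The forecaster reasoned from this drawing alone: `CC/[CH:6]=[N+:9](\C)[CH2-:1].C/[CH:3]=[CH:2]/C>>CC[C@@H:6]1[N:9](C)[CH2:1][C@H:2](C)[C@H:3]1C`. The step drawn here, read from left to right, is a 1,3-dipolar cycloaddition of an azomethine ylide to an alkene. Partner A is `[CH2-:1]/[N+:9](C)=[CH:6]/CC`, which bears C1, C6 and N9, and partner B is `C/[CH:3]=[CH:2]/C`, which bears C2 and C3. In partner A, N9 carries the formal positive charge and is bonded to C1, C6 and a methyl group. C1 is a methylene end with the formal negative charge, and C6 bears an ethyl group. In partner B, C2 and C3 are joined by the double bond, and each bears a methyl group. Two bonds form, C6-C3 and C1-C2, and a five-membered ring closes through N9. C3-C2 and C6-N9 drop to single bonds.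

The forecaster expected partner A to be the high-lying, nucleophilic partner. Its filled orbital should donate into the empty orbital of partner B. The forecaster reasoned that partner B carried no electron-withdrawing group and that its two methyl groups would raise its acceptor orbital. The forecaster judged that this gap would be wider than for an activated alkene. The barrier should stand above that of an activated alkene, and the electron-rich character of partner A should keep it below that of a typical uncatalysed Diels-Alder reaction of plain hydrocarbons.

For the geometry, the forecaster reasoned that C1 held the greater share of the negative charge and was unsubstituted. C1-C2 should therefore be the shorter forming bond at the transition state. C6-C3 should be the longer one, because C6 would be the more cationic end and bore the ethyl group. Both forming bonds should stay long. The forecaster expected strong exothermicity as pi bonds became sigma bonds and the separated charges were quenched. The transition state should therefore sit early on the path, with the ring still open and the alkene carbons only beginning to pyramidalize.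

The optimised structure has a C6-C3 distance of 2.52 Å at the transition state. The forecast of 2.34 Å for C6-C3 is 0.18 Å shorter than the calculated value. At the other new link, the same structure has a C1-C2 distance of 2.50 Å. The forecast of 2.22 Å for C1-C2 is 0.28 Å shorter than the calculated value. Set side by side, C6-C3 at the transition state, 2.52 Å, and C1-C2, 2.50 Å, are about the same. The closed ring then shows a C6-C3 distance of 1.55 Å at the product end of the path and a C1-C2 distance of 1.56 Å.

The height of the barrier is the next question. Unless something else is named, an energy here is an enthalpy at ωB97M-V/def2-TZVP on geometries from B3LYP-D3(BJ)/def2-SVP in the gas phase and a barrier is counted from the complex of the two partners. Level after level on the same structures (the saddle point and the minima on both sides, from B3LYP-D3(BJ)/def2-SVP), the barrier in enthalpy above the complex of the two partners in the gas phase reads 2.3 kcal/mol at B3LYP-D3(BJ)/def2-SVP, 4.3 kcal/mol at B3LYP/6-31G(d), 2.3 kcal/mol at M06-2X/6-31G(d), 2.3 kcal/mol at PBE0-D3(BJ)/def2-TZVP and 3.8 kcal/mol at ωB97M-V/def2-TZVP. The blind forecast of 17.0 kcal/mol for the barrier in enthalpy above the complex of the two partners at ωB97M-V/def2-TZVP//B3LYP-D3(BJ)/def2-SVP in the gas phase lies 13.2 kcal/mol over the calculated value. The step as a whole carries a -65.7 kcal/mol reaction energy between the minima at the two ends of the path, in enthalpy at ωB97M-V/def2-TZVP//B3LYP-D3(BJ)/def2-SVP in the gas phase.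

What does the climb consist of? Each partner must deform to reach the saddle point: the electronic distortion energy of partner A at B3LYP-D3(BJ)/def2-SVP in the gas phase, 4.6 kcal/mol, and that of partner B, 5.0 kcal/mol, are about the same. Opposite these costs stands an electronic interaction energy of -12.6 kcal/mol between the two distorted partners at the transition state at B3LYP-D3(BJ)/def2-SVP in the gas phase.

The separated partners offer the HOMO of partner A at -4.0 eV at B3LYP-D3(BJ)/def2-SVP and the LUMO of partner B at 0.7 eV at B3LYP-D3(BJ)/def2-SVP, and on the other side the HOMO of partner B at -6.6 eV at B3LYP-D3(BJ)/def2-SVP and the LUMO of partner A at 0.0 eV at B3LYP-D3(BJ)/def2-SVP. Across the pair of partners, the gap from the HOMO of partner A to the LUMO of partner B at B3LYP-D3(BJ)/def2-SVP, 4.6 eV, is smaller than the gap from the HOMO of partner B to the LUMO of partner A at B3LYP-D3(BJ)/def2-SVP, 6.6 eV.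

The electronic structure of the saddle point comes next. The bond orders are of Wiberg's kind, in the IAO basis and the charges are IAO charges, at B3LYP-D3(BJ)/def2-SVP. Charge passes between the partners: partner A has given up 0.12 e of charge at the transition state, and partner B has taken up 0.12 e of charge at the transition state.

The new links appear as C6-C3 with a bond order of 0.21 at the transition state and C1-C2 with a bond order of 0.23. Within the partners, the same structure carries C6-N9 with a bond order of 1.34, C1-N9 with a bond order of 1.31 and C3-C2 with a bond order of 1.67. Measured against the whole change, C6-C3 has made 20% of its change in bond order, and C1-C2 has made 21% of its change in bond order. On average the two forming bonds stand at 21% of their change in bond order. The pair of new bonds has a synchronicity of 0.96 at the transition state, and at the transition state, C1-C2 and C6-C3 are about equally far along. The path runs in two stages through a single transition state, with no minimum between them. The blind forecast that the transition state would be early holds: the transition state is early.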